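Look at the three-membered ring on the left of `C[C@:6]1(CO)[CH-:2][C@H:3]1[C:7](N)=[NH2+]>>C/[C:6](CO)=[CH:2]\[CH:3]=[C:7](N)N`. C6 carries a methyl group and a hydroxymethyl group. C2, next to it, carries one hydrogen and the negative charge. C3 carries one hydrogen and, outside the ring, C7, which bears two nitrogens, one of them with the positive charge as drawn. So one charge sits on a small ring and the other on a group attached to it, and the drawn product is a neutral open chain.

Reading across the arrow, C6-C3 breaks and the ring opens. C6-C2 rises to a double bond, and C7-C3 rises to a double bond. C6 keeps its methyl and hydroxymethyl groups, and C7 ends up with two amino groups.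

How high is the saddle point of this ring opening, what energy separates the two ends, and how far do those numbers differ from level to level? The saddle point and the minima on both sides were optimised at B3LYP-D3(BJ)/def2-SVP, and each other level here is a single point on those structures.

Barriers are counted from the minimum at the reactant end of the path; unless something else is named they are given in electronic energy, in the gas phase, at B3LYP-D3(BJ)/def2-SVP. The calculation puts this ring opening at a 5.3 kcal/mol barrier in electronic energy above the minimum at the reactant end of the path at B3LYP-D3(BJ)/def2-SVP in the gas phase. Between reactant and open chain stands a reaction energy in electronic energy between the minima at the two ends of the path at B3LYP-D3(BJ)/def2-SVP in the gas phase that comes to -61.7 kcal/mol.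

Next in line is B3LYP/def2-SVP, with the same basis set. Here the ring opening has a 4.8 kcal/mol barrier in electronic energy above the minimum at the reactant end of the path at B3LYP/def2-SVP//B3LYP-D3(BJ)/def2-SVP in the gas phase. The open chain comes with a reaction energy in electronic energy between the minima at the two ends of the path at B3LYP/def2-SVP//B3LYP-D3(BJ)/def2-SVP in the gas phase that comes to -63.7 kcal/mol. Going from B3LYP-D3(BJ)/def2-SVP to B3LYP/def2-SVP//B3LYP-D3(BJ)/def2-SVP, in electronic energy in the gas phase, moves the barrier, counted from the minimum at the reactant end of the path, by 0.6 kcal/mol, which counts as about the same.

Then comes ωB97M-V/def2-TZVP, another functional and another basis set. The same saddle point now stands at a 6.0 kcal/mol barrier in electronic energy above the minimum at the reactant end of the path at ωB97M-V/def2-TZVP//B3LYP-D3(BJ)/def2-SVP in the gas phase. For the two ends the calculation has a reaction energy in electronic energy between the minima at the two ends of the path at ωB97M-V/def2-TZVP//B3LYP-D3(BJ)/def2-SVP in the gas phase that comes to -59.7 kcal/mol. Going from B3LYP-D3(BJ)/def2-SVP to ωB97M-V/def2-TZVP//B3LYP-D3(BJ)/def2-SVP, in electronic energy in the gas phase, moves the barrier, counted from the minimum at the reactant end of the path, by 0.7 kcal/mol, which counts as about the same.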